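In `[H]/[N:1]=[C:6](N)/[N:2]=[CH:4]/N>>N[CH:4]1[N:2]=[C:6](N)[NH:1]1` one bond has to be made, C4-N1, and no bond has to be broken outright. Its class: steps of two public data sets, computed anew, in which bonds between the same elements form, break and change their order in the same pattern. The reactant is an open chain that runs N1, C6, N2, C4, with two carbons and four nitrogens in all once its two amino groups are counted. It holds two double bonds, C6-N1 and C4-N2, and the bond between them, C6-N2, is drawn single. N1 bears one hydrogen and has no other neighbour than C6. C6 bears one of the amino groups. N2 bears no hydrogen and is bonded to the two carbons alone. C4 bears one hydrogen and the other amino group. In the reactant N1 and C4 are three bonds apart, counted along the chain through C6 and N2, and joining them closes a ring. Nothing enters and nothing leaves: one molecule gives one molecule, with the same two carbons, four nitrogens and six hydrogens, and no hydrogen changes its atom. Each amino group stays on the carbon that carries it, and neither amino nitrogen is among the bonds that change. Three bonds of the chain change their order. C4-N2 drops to a single bond. C6-N1 drops to a single bond. C6-N2 rises to a double bond. The product, `N[C:6]1=[N:2][CH:4](N)[NH:1]1`, is a four-membered ring closed by the new C4-N1 bond. C4 now bears four single bonds, to its hydrogen, its amino group, N1 and N2, and N1 bears its hydrogen and two single bonds, to C4 and C6. Geometries from B3LYP-D3(BJ)/def2-SVP; on them electronic energies in the gas phase, barriers from the minimum at the reactant end of the path. Between B3LYP/def2-SVP and B3LYP-D3(BJ)/def2-SVP this step's barrier moves by +0.1 kcal/mol: from 31.3 kcal/mol to 31.4 kcal/mol. Eight of ten of the 33 steps of its class computed alike show a move between -0.5 kcal/mol and +0.1 kcal/mol, with a median of -0.2 kcal/mol: this step lies at the upper edge of that span. The class's median move, -0.2 kcal/mol, is small: what counts on a next step of this class computed alike is the allowance: the barrier at B3LYP/def2-SVP with the median added came within 0.3 kcal/mol of the barrier at B3LYP-D3(BJ)/def2-SVP in eight of ten or more of these steps. On this step itself 31.3 kcal/mol with the median added gives 31.1 kcal/mol, 0.3 kcal/mol from the 31.4 kcal/mol at B3LYP-D3(BJ)/def2-SVP: within that allowance; without the median added the miss is 0.1 kcal/mol; this step is one of the 33 steps counted.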